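`C[O:3][C:2](C)(C)[C@H:1](O)[C:5]#N`

Four atoms make the ring at the saddle point: C1, C2, O3, C5. I start there and walk round it.

The reactant is `C[O:3][C:2](C)(C)[C@H:1](O)[C:5]#N`. C1 bears the hydroxyl group and the cyano carbon C5. C2 is its neighbour, with two methyl groups and the methoxy oxygen O3. So O3 and C5 sit on adjacent carbons, each a single bond away from the C2-C1 link.

Now the products: `C[C:2](C)=[CH:1]O` and `C[O:3][C:5]#N`. I read the changes off the drawings. O3-C5 forms. C1-C5 breaks. C2-O3 breaks. C2-C1 rises to a double bond. The methoxy group and the cyano group leave joined to each other, and an enol stays. One molecule becomes two. I commit to that; the whole reaction is `C[O:3][C:2](C)(C)[C@H:1](O)[C:5]#N>>C[C:2](C)=[CH:1]O.C[O:3][C:5]#N`.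

The structures give me the bookkeeping and stop there. I need energies, and an energy needs a convention. In what comes next, barriers are counted from the minimum at the reactant end of the path; unless something else is named they are given in electronic energy, in the gas phase, at B3LYP-D3(BJ)/def2-SVP.

My questions are these. How high is the barrier at the level that found the geometries? What do the other two levels give as single points on those same optimised structures? By how much does each differ from the geometry's own level?

Barriers come before anything else. For this four-atom saddle point, with the saddle point and the minima on both sides kept as optimised at B3LYP-D3(BJ)/def2-SVP, the barrier in electronic energy above the minimum at the reactant end of the path in the gas phase comes to 59.5 kcal/mol at B3LYP-D3(BJ)/def2-SVP, 59.2 kcal/mol at B3LYP/def2-SVP and 69.3 kcal/mol at M06-2X/def2-TZVP.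

Next the reaction energies, level by level in that order. Between the two end minima the geometry's own level has a 15.4 kcal/mol reaction energy in electronic energy between the minima at the two ends of the path at B3LYP-D3(BJ)/def2-SVP in the gas phase. The second level yields a 12.4 kcal/mol reaction energy in electronic energy between the minima at the two ends of the path at B3LYP/def2-SVP//B3LYP-D3(BJ)/def2-SVP in the gas phase. The third level returns an 18.4 kcal/mol reaction energy in electronic energy between the minima at the two ends of the path at M06-2X/def2-TZVP//B3LYP-D3(BJ)/def2-SVP in the gas phase.

What remains is the shifts in the barrier. I take the second level to begin with: set against B3LYP-D3(BJ)/def2-SVP, B3LYP/def2-SVP//B3LYP-D3(BJ)/def2-SVP moves the barrier, counted from the minimum at the reactant end of the path, by 0.3 kcal/mol, which counts as about the same, both in electronic energy in the gas phase. Then the third one: set against B3LYP-D3(BJ)/def2-SVP, M06-2X/def2-TZVP//B3LYP-D3(BJ)/def2-SVP raises the barrier, counted from the minimum at the reactant end of the path, by 9.8 kcal/mol, both in electronic energy in the gas phase.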